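`FC(F)(F)[C:9]([CH:5]=[CH2:7])=[CH2:4].O=C1OCC[C:3]1=[CH2:1]>>O=C1OCC[C@@:3]12[CH2:7][CH:5]=[C:9](C(F)(F)F)[CH2:4][CH2:1]2`

`C[C:9]([CH:5]=[CH2:7])=[CH2:4].O=C1OCC[C:3]1=[CH2:1]>>C[C:9]1=[CH:5][CH2:7][C@@:3]2(CCOC2=O)[CH2:1][CH2:4]1`

The two reactions drawn here belong to one class: read from left to right, each is a Diels-Alder reaction.

The one change between the two structures is the group on C9: the trifluoromethyl member carries a trifluoromethyl group there, the methyl member a methyl group. The rest of the two drawings is identical. Each diene is a four-carbon chain with two double bonds, C9-C4 and C7-C5, joined through C5-C9; in the methyl member this diene is isoprene. The partner in both members is one dienophile, a five-membered lactone ring with an exocyclic methylene: C3 is the ring carbon next to the carbonyl group, and C1 is the methylene carbon double-bonded to it.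

Two bonds form in each reaction, C7-C3 and C4-C1, and each joins an end of the diene to a carbon of the dienophile. Neither reaction breaks a bond outright. C7-C5, C9-C4 and C3-C1 each drops to a single bond, and C5-C9 rises to a double bond.

C9 is an inner carbon of the diene. It takes on no new bond to the dienophile, and it stands next to C4, which does.

Each product is a spiro compound: a new ring of six carbons, C3, C7, C5, C9, C4 and C1, shares C3 with the lactone ring. C3 is now a quaternary carbon, and the trifluoromethyl or methyl group stays on C9, in the new ring.

All barriers here are electronic energies in the gas phase; two barriers that lie 1.0 kcal/mol or less apart count as too close to call; the geometries come from B3LYP-D3(BJ)/def2-SVP for both levels; both members' barriers are counted from the separated molecules.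

The trifluoromethyl member comes to a barrier of 14.5 kcal/mol at M06-2X/def2-TZVP, the methyl member to one of 17.1 kcal/mol: the two lie 2.6 kcal/mol apart, and the trifluoromethyl member has the lower barrier.

For the trifluoromethyl member the barrier at ωB97M-V/def2-TZVP is 15.1 kcal/mol, for the methyl member it is 18.0 kcal/mol: the trifluoromethyl member has the lower one, by 2.9 kcal/mol.

The barriers move by +0.6 kcal/mol for the trifluoromethyl member and by +0.9 kcal/mol for the methyl member between M06-2X/def2-TZVP and ωB97M-V/def2-TZVP: the gap (the methyl member's barrier less the trifluoromethyl member's) goes from +2.6 kcal/mol to +2.9 kcal/mol and so moves by 0.3 kcal/mol.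

Across 3,577 counted pairs of 3,821 reactions in this class, by size, the median move is 0.8 kcal/mol for a barrier and 0.2 kcal/mol for a gap, and eight gaps of ten move by 0.3 kcal/mol or less; 1,957 of the pairs have a gap that is called at M06-2X/def2-TZVP: at ωB97M-V/def2-TZVP the order is kept in 1,832 of these, turned round in none and too close to call in 125; this pair is one of those counted.

With a further pair of the class in view, carry the gap over from M06-2X/def2-TZVP to ωB97M-V/def2-TZVP unchanged and allow 0.3 kcal/mol, which covers eight cases of ten; against a gap's 0.2 kcal/mol, a barrier's own median move is 0.8 kcal/mol: twice as much or more; what is counted is how the change of level carries through a pair, not the error of either level.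

This pair's own move of the gap, 0.3 kcal/mol, lies within the 0.3 kcal/mol of eight in ten; the order of the two holds, with the trifluoromethyl member the lower at M06-2X/def2-TZVP as at ωB97M-V/def2-TZVP.

How often such an estimate holds was counted on some computed cases of the class; for further cases it may hold less often.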